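The drawing to start from is `Fc1cc(F)cc(-[c:3]2[cH:9][cH:2]c[c:11]([O:1][CH2:4][CH:6]=[CH2:10])[cH:7]2)c1>>Fc1cc(F)cc([C:3]2=[CH:9][CH:2]=C[C:11](=[O:1])[C@H:7]2[CH2:10][CH:6]=[CH2:4])c1`. On the left, ring carbon C11 carries the oxygen O1, and O1 carries an allyl chain that runs C4, C6, C10. C7 stands next to C11 and holds a hydrogen. The other neighbour of C7 is C3, which carries the difluorophenyl group. On the right, the ring has become a dienone, C7 holds the allyl chain through C10, and C7 still has its hydrogen.

The drawn change is plain: C7-C10 forms and O1-C4 breaks. In the same step C11-O1 rises to a double bond, C4-C6 rises to a double bond and C6-C10 drops to a single bond. At the transition state six of the labelled atoms form a ring in the chair shape.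

The step drawn here, read from left to right, is a Claisen-type [3,3]-sigmatropic rearrangement of an allyl vinyl or allyl aryl ether, sulfide or amine.

The forecaster reasoned that the ring would give up part of its benzene character at the saddle point. The forecaster judged the difluorophenyl group on C3 to be electron-poor and weakly conjugated with the ring. It expected that group to get in the way of the incoming allyl end. The forecaster expected a barrier slightly above that of the unsubstituted ether. The forecaster argued that the reaction energy would weigh the loss of benzene character against a carbon-oxygen single bond and a carbon-carbon pi bond turning into a carbon-oxygen double bond and a carbon-carbon sigma bond. It expected the difluorophenyl group on the diene to offer little extra conjugation, and it thought that group twisted and electron-poor. The forecaster expected the step to be uphill.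

Now for the calculation: the level is ωB97M-V/def2-TZVP//B3LYP-D3(BJ)/def2-SVP in the gas phase and the energies are given in electronic energy, unless something else is named; a barrier is counted from the reactant at its lowest located minimum. The climb to the saddle point comes out as a barrier of 39.6 kcal/mol in electronic energy above the reactant at its lowest located minimum at ωB97M-V/def2-TZVP//B3LYP-D3(BJ)/def2-SVP in the gas phase. The blind forecast of 33.0 kcal/mol for the barrier in electronic energy above the reactant at its lowest located minimum at ωB97M-V/def2-TZVP//B3LYP-D3(BJ)/def2-SVP in the gas phase came out 6.6 kcal/mol too low.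

Counting zero-point energy, the step has a barrier of 38.2 kcal/mol in electronic energy with zero-point energy above the reactant at its lowest located minimum at ωB97M-V/def2-TZVP//B3LYP-D3(BJ)/def2-SVP in the gas phase. Enthalpy comes next, with a barrier of 37.8 kcal/mol in enthalpy above the reactant at its lowest located minimum at ωB97M-V/def2-TZVP//B3LYP-D3(BJ)/def2-SVP in the gas phase. The free energy shows a barrier of 39.2 kcal/mol in free energy (harmonic, 1 atm) above the reactant at its lowest located minimum at ωB97M-V/def2-TZVP//B3LYP-D3(BJ)/def2-SVP in the gas phase.

The standard state of a free energy says at what pressure or concentration the species are taken to be present, a gas at a fixed pressure or a dissolved species at a fixed concentration.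

The other standard state gives a barrier of 39.2 kcal/mol in free energy (harmonic, 1 M) above the reactant at its lowest located minimum at ωB97M-V/def2-TZVP//B3LYP-D3(BJ)/def2-SVP in the gas phase. Changing the treatment of the low modes gives a barrier of 38.8 kcal/mol in free energy (low modes after Grimme, 1 atm) above the reactant at its lowest located minimum at ωB97M-V/def2-TZVP//B3LYP-D3(BJ)/def2-SVP in the gas phase. That treatment at the other standard state gives a barrier of 38.8 kcal/mol in free energy (low modes after Grimme, 1 M) above the reactant at its lowest located minimum at ωB97M-V/def2-TZVP//B3LYP-D3(BJ)/def2-SVP in the gas phase.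

Turning to the level of theory, keeping the structures of the saddle point and of the minima on both sides as B3LYP-D3(BJ)/def2-SVP gave them, the barrier in electronic energy above the reactant at its lowest located minimum in the gas phase is 33.6 kcal/mol at B3LYP-D3(BJ)/def2-SVP, 36.7 kcal/mol at PBE0-D3(BJ)/def2-SVP, 37.9 kcal/mol at ωB97X-D/6-311+G(d,p), 39.6 kcal/mol at ωB97X-D/def2-TZVP and 39.6 kcal/mol at ωB97M-V/def2-TZVP. Step by step, going from B3LYP-D3(BJ)/def2-SVP to PBE0-D3(BJ)/def2-SVP//B3LYP-D3(BJ)/def2-SVP, in electronic energy in the gas phase, raises the barrier, counted from the reactant at its lowest located minimum, by 3.1 kcal/mol. Going from B3LYP-D3(BJ)/def2-SVP to ωB97X-D/6-311+G(d,p)//B3LYP-D3(BJ)/def2-SVP, in electronic energy in the gas phase, raises the barrier, counted from the reactant at its lowest located minimum, by 4.3 kcal/mol. Going from B3LYP-D3(BJ)/def2-SVP to ωB97X-D/def2-TZVP//B3LYP-D3(BJ)/def2-SVP, in electronic energy in the gas phase, raises the barrier, counted from the reactant at its lowest located minimum, by 6.0 kcal/mol.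

That leaves the product side. The step ends with a reaction energy in electronic energy between the minima at the two ends of the path at ωB97M-V/def2-TZVP//B3LYP-D3(BJ)/def2-SVP in the gas phase that comes to 10.2 kcal/mol. The path also has a reaction energy in electronic energy between the minima at the two ends of the path at B3LYP-D3(BJ)/def2-SVP in the gas phase that comes to 10.7 kcal/mol. The two sides show a reaction energy in electronic energy between the separate, relaxed molecules of the two sides at ωB97M-V/def2-TZVP//B3LYP-D3(BJ)/def2-SVP in the gas phase that comes to 9.1 kcal/mol. The blind forecast of 6.0 kcal/mol for the reaction energy in electronic energy between the separate, relaxed molecules of the two sides at ωB97M-V/def2-TZVP//B3LYP-D3(BJ)/def2-SVP in the gas phase came out 3.1 kcal/mol too low.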